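`C[C:9](=N)[CH3:4].CC(O)[OH:8]`

On C9 of the imine of acetone sit two methyl groups, one of them the C4 methyl group, and a doubly bonded nitrogen that carries one hydrogen; O8 of the hydrate of acetaldehyde is a hydroxyl oxygen on a carbon that also bears a second hydroxyl group, a methyl group and a hydrogen: `C[C:9](=N)[CH3:4].CC(O)[OH:8]>>[H]/N=[C:9](\C)[O:8]C(C)O.[CH4:4]`. A carbon-hydrogen bond forms, a carbon-oxygen bond forms, a carbon-carbon bond breaks and a hydrogen-oxygen bond breaks: this step and the other members of its class, steps that start from two molecules, taken from a public data set and computed anew, share this pattern of bonds. Of a structure only the changing bonds, and which of them have an atom in common, decide on membership; 10 non-hydrogen atoms is the largest member's size. H8 is the hydrogen on O8, and C4 carries three hydrogens of its own. Between the two molecules, C4-C9 breaks and O8-H8 breaks. H8 goes over to C4, where H8-C4 forms, and O8 goes to C9, where O8-C9 forms, in the same step. At the saddle point C4, C9, O8 and H8 make up a ring of four atoms. C9 now bears O8 in place of C4, next to its nitrogen and one methyl group; O8 now bears C9 in place of H8 and links it to the carbon with the other hydroxyl group; and C4, with the former H8 as its fourth hydrogen, is a molecule of methane. Barriers from the separated molecules, in electronic energy, in the gas phase, on geometries optimised at B3LYP-D3(BJ)/def2-SVP. 79.9 kcal/mol at M06-2X/def2-TZVP, 79.8 kcal/mol at ωB97M-V/def2-TZVP: this step's barrier moves by -0.1 kcal/mol between the two. That move has a median of -0.3 kcal/mol in its class (69 steps computed alike) and runs from -1.3 kcal/mol to +0.2 kcal/mol in eight of ten: this step lies inside that span. In the median the class hardly moves, by -0.3 kcal/mol: what matters is the allowance; the barrier at ωB97M-V/def2-TZVP of a next step computed alike is estimated by its barrier at M06-2X/def2-TZVP with the class's median added, give or take 1.0 kcal/mol: the sum lay that near in eight of ten or more of the steps counted. On this step itself the barrier at M06-2X/def2-TZVP lies 0.1 kcal/mol from the one at ωB97M-V/def2-TZVP; the median added brings it to 79.6 kcal/mol, 0.2 kcal/mol away: within the allowance; for this one step adding the median widens the miss. This step is itself among the 69 steps counted.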